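`O=c1o[cH:2][cH:9][cH:6][cH:4]1.CC(C)/[CH:5]=[CH:3]/C>>CC(C)[C@@H:5]1[C@H:4]2C(=O)O[C@H:2]([CH:9]=[CH:6]2)[C@H:3]1C`

`O=c1o[cH:2][cH:9][cH:6][cH:4]1.COB(OC)/[CH:5]=[CH:3]/C>>COB(OC)[C@@H:5]1[C@H:4]2C(=O)O[C@H:2]([CH:9]=[CH:6]2)[C@H:3]1C`

Each of the two reactions drawn here, read from left to right, is a Diels-Alder reaction of a 2-pyrone with an alkene.

The isopropyl member and the dimethoxyboryl member differ in one group, the group on C5 of the alkene: the isopropyl member has an isopropyl group there, bonded through carbon, and the dimethoxyboryl member has a dimethoxyboryl group, bonded through a boron atom that also carries two methoxy groups. This group stands directly on a reacting atom: C5 takes up a new bond in both reactions. The other alkene carbon, C3, carries a methyl group in both members. The pyrone is the same molecule in both reactions, an unsaturated lactone with a six-membered ring made of one oxygen atom, a carbonyl carbon and four further carbons. Its diene runs along C2, C9, C6 and C4; C2 is bonded to the ring oxygen and C4 to the carbonyl carbon. Two bonds form, C4-C5 and C2-C3, and none breaks. C5-C3 drops to a single bond, as do C4-C6 and C9-C2, while C6-C9 rises to a double bond. Each product is a bicyclic lactone: a new carbocycle runs through C2, C9, C6, C4, C5 and C3, and the carbonyl carbon and ring oxygen form a bridge between C4 and C2.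

One set of geometries, from the gas phase, serves both media; either member's barrier starts from the separated molecules; electronic energy and the level B3LYP-D3(BJ)/def2-SVP apply to every barrier here; no lower barrier is named where the two lie within 1.0 kcal/mol. The isopropyl member's barrier stands at 18.3 kcal/mol and the dimethoxyboryl member's at 12.7 kcal/mol in the gas phase: the dimethoxyboryl member has the lower barrier, by 5.6 kcal/mol. The isopropyl member comes to a barrier of 18.3 kcal/mol in a conductor-like polarizable continuum model of toluene, the dimethoxyboryl member to one of 13.2 kcal/mol; the gap is 5.1 kcal/mol, and the lower barrier is the dimethoxyboryl member's. The isopropyl member's barrier moves by 0.0 kcal/mol from the gas phase to the conductor-like model of toluene, the dimethoxyboryl member's by +0.5 kcal/mol; with its sign, as the dimethoxyboryl member's barrier less the isopropyl member's, the gap reads -5.6 kcal/mol and then -5.1 kcal/mol: a move of 0.5 kcal/mol. Over 178 counted pairs, made of 125 reactions of this class, the sizes of the moves have these medians: 0.3 kcal/mol for a barrier, 0.3 kcal/mol for a gap; for eight of ten gaps the move is 0.6 kcal/mol or less; 128 of the pairs have a gap that is called in the gas phase: in the conductor-like model of toluene the order is kept in 120 of these, turned round in none and too close to call in 8; the count takes in this pair too. As for a further pair of this class, the estimate of the gap in the conductor-like model of toluene is the gap in the gas phase, to within 0.6 kcal/mol in eight cases of ten; a barrier's own median move, 0.3 kcal/mol, does not exceed a gap's 0.3 kcal/mol; these numbers leave aside how near the continuum model comes to the truth. This pair's own move of the gap, 0.5 kcal/mol, lies within the 0.6 kcal/mol that covers eight cases of ten; and the order stands: the lower barrier is the dimethoxyboryl member's in the gas phase and in the conductor-like model of toluene.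

How often such an estimate holds was counted on some computed cases of the class; for further cases it may hold less often.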